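Start with the drawings: `C[CH2:3]CC(O)(O)[CH:8]=[O:9]>>C[CH:3]1CC(O)(O)[CH:8]1[OH:9]` is the first reaction and `C[c:4]1[n:12][c:6](N)[c:13](N)[nH:11]1>>[H]/[N:11]=[C:13](\N)[C:6]1(N)[N:12]=[C:4]1C` is the second reaction. Each is read atom by atom before any height is quoted.

What goes into the first reaction? One molecule, `C[CH2:3]CC(O)(O)[CH:8]=[O:9]`. It is an open chain of five carbon atoms. One end is a methyl group and the other is an aldehyde group. The carbon next to the aldehyde bears two hydroxyl groups. C8 is the aldehyde carbon and O9 is its oxygen. C3 is the methylene carbon that holds the methyl group, and H3 is one of its two hydrogen atoms. Between C3 and C8 stand another methylene group and the carbon with the two hydroxyl groups.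

Which bonds change? C3-H3 breaks and O9-H3 forms: the hydrogen leaves carbon and ends on oxygen. C3-C8 forms. C8-O9 drops to a single bond. Two bonds form and one breaks. The result is `C[CH:3]1CC(O)(O)[CH:8]1[OH:9]`. What is there at the end that was absent at the start? A ring of four carbon atoms and a third hydroxyl group; the aldehyde group is gone. The methyl group and the two hydroxyl groups on one carbon are kept, now as groups on the ring. At the saddle point the reacting atoms form a ring of four atoms, namely C3, H3, O9 and C8.

Before a height means anything, its starting point and its method have to be known. Each barrier is counted from the minimum at the reactant end of the path; all stand at ωB97M-V/def2-TZVP on geometries from B3LYP-D3(BJ)/def2-SVP in the gas phase. The corrections need a source too. Zero-point and thermal terms come from a frequency calculation at B3LYP-D3(BJ)/def2-SVP, at 298.15 K. Now the chain closure with its hydrogen shift can be given its height. From electronic energy to free energy, the first reaction's barrier in kcal/mol reads 84.3 (electronic energy), 80.9 (zero-point energy added), 80.4 (enthalpy), 82.1 (free energy, harmonic, 1 atm), 81.6 (free energy, low modes after Grimme, 1 M).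

What goes into the second reaction? Again one molecule, `C[c:4]1[n:12][c:6](N)[c:13](N)[nH:11]1`. It is a ring of five atoms, three carbon and two nitrogen, with a group on each carbon. C4 bears a methyl group and is bonded to both ring nitrogens, N12 and N11. N11 bears a hydrogen. C6 and C13 are neighbours, and each bears an amino group; C6 is joined to N12 and C13 to N11.

Which bonds change here? N11-C4 breaks, which opens the ring. C6-C4 forms, which closes a new one. The new ring has three atoms, two carbon and one nitrogen. C13-C6 drops to a single bond, and C6-N12 drops to a single bond. N11-C13 rises to a double bond, and C4-N12 rises to a double bond. One bond forms and one breaks. The result is `[H]/[N:11]=[C:13](\N)[C:6]1(N)[N:12]=[C:4]1C`. In it C13 stands outside the new ring, double-bonded to N11, which keeps its hydrogen, and C13 still holds its amino group. C6 holds its amino group, C13, and both other members of the new ring. C4 keeps its methyl group. Every hydrogen stays on the atom that held it at the start. Next comes the height of the ring contraction. The barrier of the second reaction, kind by kind, in kcal/mol: 88.9 (electronic energy), 85.3 (with zero-point energy), 85.6 (enthalpy), 85.0 (free energy, harmonic, 1 atm), 85.1 (free energy, low modes after Grimme, 1 M).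

One item of the bookkeeping is still unexamined: the standard state. Moving the standard state from 1 atm to 1 M leaves both free-energy barriers as they are: in each reaction one species goes in and one saddle point comes out. What is left of the last step once the standard state is set aside, -0.5 in the first reaction and +0.1 kcal/mol in the second, is the low modes' treatment after Grimme.

Now the two drawings side by side. Both reactions keep all their atoms in one molecule, and both end with a ring that the starting molecule lacked. The first reaction builds its ring from an open chain; the second reaction opens one ring and closes another. The molecule of the first reaction is made of carbon, hydrogen and oxygen; that of the second reaction holds nitrogen in place of oxygen. The reacting atoms of the first reaction include a hydrogen; those of the second reaction are carbon and nitrogen alone. Of these points one is singled out for the comparison: one or more of the bonds that form or break in the first reaction end at a hydrogen atom, in the second reaction none does; both start from one molecule and end as one.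

How does the shift of a hydrogen from carbon to oxygen stand among its own kind? The first reaction's zero-point step, -3.4 kcal/mol, lies between the first and the last tenth of the 345 reactions from one molecule, where a hydrogen goes from carbon to oxygen: median -4.1, first and last tenth -5.2 and -2.9 kcal/mol. For the ring contraction, among the 5,257 reactions from one molecule with no hydrogen among the atoms whose bonds form or break the zero-point step has a median of -1.9 and its first and last tenth at -3.3 and -0.8 kcal/mol: the second reaction's, -3.6 kcal/mol, lies below the first. Set the chain closure beside the ring contraction: zero-point energy shifts the first reaction's barrier by -3.4 and the second's by -3.6 kcal/mol: the two steps are about the same. C3-H3 breaks in the hydrogen shift, and the stretching modes can be counted: the first reaction has ten modes above 2,500 cm-1 in the reactant and nine at the saddle point; the second has eight and eight; in both the first count equals the number of bonds to hydrogen atoms. For the hydrogen shift and the ring contraction alike the modes can be sorted: of the two zero-point steps the modes above 2,500 cm-1 give -4.4 in the first reaction and -0.1 kcal/mol in the second reaction, 4.3 kcal/mol apart, the lower in the first reaction; all other modes together give +1.0 and -3.5 kcal/mol. On pairs built like the hydrogen shift and the ring contraction: in 79 of 100 pairs of this kind the zero-point step is the lower where a hydrogen is among the atoms whose bonds form or break; in this pair the two steps are about the same. Finally, the chain closure and the ring contraction from end to end: in electronic energy the second reaction's barrier is the higher by 4.6 kcal/mol, in free energy (low modes after Grimme, 1 M) by 3.5 kcal/mol: the gap has shrunk by 1.1 kcal/mol.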